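What sits where, as drawn: `C[C:3](=O)[N:9](C)/[C:2](C)=[N:5]/c1cc(F)cc(F)c1>>C[C:3](=O)[N:5](c1cc(F)cc(F)c1)/[C:2](C)=[N:9]/C`. On the left N9 carries a methyl group and the acetyl group, whose carbonyl carbon is C3. C2 carries a methyl group of its own, is singly bonded to N9 and doubly bonded to N5. N5 bears the difluorophenyl ring. On the right the acetyl group stands on N5, beside that ring, and N9 has its methyl group and a double bond to C2. Nothing enters and nothing leaves: both sides are one molecule with the same atoms.

As drawn, from left to right, this step is a 1,3-shift of an acyl group between the two nitrogens of an amidine.

C3-N5 forms and C3-N9 breaks. N9-C2 rises to a double bond and C2-N5 drops to a single bond.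

Now the height of the climb, from the structures alone. The forecaster pictured N5 attacking C3 through a cyclic arrangement of C3, N9, C2 and N5. It reasoned that the lone pair of N5 would meet C3 at a poor angle. It reasoned that C3 would develop tetrahedral character and that its conjugation with the departing N9 would be disrupted. The forecaster expected the difluorophenyl ring to pull density away from N5, and that should keep the barrier on the high side.

As for the two ends, the forecaster reasoned that the reactant would keep its demanding substituents spread over two nitrogens. It expected N5 in the product to serve the aryl group, the acetyl group and C2 at once with one lone pair. The imine nitrogen N9 would bear a methyl group and lose the aryl conjugation. The reactant should then be the more stable end, and the step should cost energy.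

Time for a number. First the convention: barriers are counted from the reactant at its lowest located minimum; unless something else is named they are given in electronic energy, in the gas phase, at ωB97M-V/def2-TZVP//B3LYP-D3(BJ)/def2-SVP. On that count the saddle point gives a 31.8 kcal/mol barrier in electronic energy above the reactant at its lowest located minimum at ωB97M-V/def2-TZVP//B3LYP-D3(BJ)/def2-SVP in the gas phase. The blind forecast of 31.0 kcal/mol for the barrier in electronic energy above the reactant at its lowest located minimum at ωB97M-V/def2-TZVP//B3LYP-D3(BJ)/def2-SVP in the gas phase lies 0.8 kcal/mol under the calculated value and counts as a hit.

The path has a starting point of its own, and from there the climb is a 30.9 kcal/mol barrier in electronic energy above the minimum at the reactant end of the path at ωB97M-V/def2-TZVP//B3LYP-D3(BJ)/def2-SVP in the gas phase.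

Next, how does the number depend on the method with the geometries fixed? Keeping the structures of the saddle point and of the minima on both sides as B3LYP-D3(BJ)/def2-SVP gave them, the barrier in electronic energy above the reactant at its lowest located minimum in the gas phase is 30.3 kcal/mol at B3LYP-D3(BJ)/def2-SVP, 32.9 kcal/mol at M06-2X/def2-TZVP, 30.7 kcal/mol at ωB97X-D/6-311+G(d,p) and 31.8 kcal/mol at ωB97M-V/def2-TZVP. For my own later use I write the shifts down: set against B3LYP-D3(BJ)/def2-SVP, M06-2X/def2-TZVP//B3LYP-D3(BJ)/def2-SVP raises the barrier, counted from the reactant at its lowest located minimum, by 2.6 kcal/mol, both in electronic energy in the gas phase, and set against B3LYP-D3(BJ)/def2-SVP, ωB97X-D/6-311+G(d,p)//B3LYP-D3(BJ)/def2-SVP moves the barrier, counted from the reactant at its lowest located minimum, by 0.4 kcal/mol, which counts as about the same, both in electronic energy in the gas phase.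

Last, the surrounding medium, with two continuum models for each of two solvents. Going from the gas phase to a conductor-like polarizable continuum model of acetonitrile at B3LYP-D3(BJ)/def2-SVP, in electronic energy, lowers the barrier, counted from the reactant at its lowest located minimum, by 3.2 kcal/mol, and going from the gas phase to the SMD (solvation model based on density) continuum model of acetonitrile at B3LYP-D3(BJ)/def2-SVP, in electronic energy, lowers the barrier, counted from the reactant at its lowest located minimum, by 3.1 kcal/mol. The second solvent gets the same two treatments: going from the gas phase to a conductor-like polarizable continuum model of toluene at B3LYP-D3(BJ)/def2-SVP, in electronic energy, lowers the barrier, counted from the reactant at its lowest located minimum, by 1.7 kcal/mol, and going from the gas phase to the SMD (solvation model based on density) continuum model of toluene at B3LYP-D3(BJ)/def2-SVP, in electronic energy, lowers the barrier, counted from the reactant at its lowest located minimum, by 1.7 kcal/mol.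

Where the step leads is the final question. The path ends with a reaction energy of 5.1 kcal/mol in electronic energy between the minima at the two ends of the path at ωB97M-V/def2-TZVP//B3LYP-D3(BJ)/def2-SVP in the gas phase. The calculation also shows a reaction energy of 6.0 kcal/mol in electronic energy between the minima at the two ends of the path at B3LYP-D3(BJ)/def2-SVP in the gas phase. The two sides show a reaction energy of 6.1 kcal/mol in electronic energy between the separate, relaxed molecules of the two sides at ωB97M-V/def2-TZVP//B3LYP-D3(BJ)/def2-SVP in the gas phase. The blind forecast of 3.0 kcal/mol for the reaction energy in electronic energy between the separate, relaxed molecules of the two sides at ωB97M-V/def2-TZVP//B3LYP-D3(BJ)/def2-SVP in the gas phase lies 3.1 kcal/mol under the calculated value.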